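Question: for the addition of `COC[N:5]=[N+:3]=[N-:6]` to `C[C:1]1=[CH:4]C1`, giving `COC[N:5]1[N:3]=[N:6][C@:1]2(C)C[C@H:4]12`, follow the changing bonds along the computed path and say where the transition state lies and how high it is.

Two bonds have to be made: N5-C4 forms and N6-C1 forms. No bond is broken outright. In the azide, N5 carries the methoxymethyl group and is joined to the central atom N3, which bears the formal positive charge; N3 is joined in turn to the terminal atom N6, which bears the formal negative charge. As drawn, N5-N3 drops to a single bond. In the other reactant, C1 and C4 are the doubly bonded carbons of a three-membered ring; C1 carries the methyl group and C4 a hydrogen. As drawn, C4-C1 drops to a single bond. The ring methylene carbon stays bonded to both C1 and C4 throughout, so the product holds the three-membered ring joined along C4-C1 to a new ring made of N5, N3, N6, C1 and C4. At the saddle point the reacting atoms form a ring of five atoms.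

Three things are open. Does the path hold an intermediate between reactants and product? Where on the path does the transition state stand? How do the two new bonds compare there?

Two conventions come before any number. For the bonding, the charges are IAO charges and the bond orders are of Wiberg's kind, in the IAO basis. For the energies, what follows is electronic energy at B3LYP-D3(BJ)/def2-SVP in the gas phase wherever nothing else is named, with each barrier counted from the complex of the two partners.

On the course of the path as a whole, the path runs in one stage.

Now the walk from the reactant end. The thing to look at near the start is the distance across each of the two gaps, from nitrogen to carbon: at 3% of the stretch of the path in which the bonds change the electronic energy at B3LYP-D3(BJ)/def2-SVP in the gas phase is 9.3 kcal/mol above the complex of the two partners, with N5-C4 at 2.51 Å (bond order 0.07), N6-C1 at 2.60 Å (0.06).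

The next thing to look for is the top of the energy profile. In the calculation, the transition state comes at 32% of the stretch of the path in which the bonds change. The same two contacts can be inspected there: at 32% of the stretch of the path in which the bonds change the electronic energy at B3LYP-D3(BJ)/def2-SVP in the gas phase is 15.1 kcal/mol above the complex of the two partners, with N5-C4 at 2.25 Å (bond order 0.25), N6-C1 at 2.23 Å (0.27). Which of the two new bonds has come further at that place? By the bond orders, N6-C1 and N5-C4 are about equally far along at the transition state. As for the character of this saddle point, judged by how far the bond changes have come, the transition state is early.

How high is the top? The optimised path has a barrier in electronic energy above the complex of the two partners at B3LYP-D3(BJ)/def2-SVP in the gas phase that comes to 15.1 kcal/mol. A single-point energy on the same geometries yields a barrier in electronic energy above the complex of the two partners at ωB97M-V/def2-TZVP//B3LYP-D3(BJ)/def2-SVP in the gas phase that comes to 19.2 kcal/mol.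

Beyond the top, one can ask where each new bond passes the middle of its change. For the bond to the hydrogen-bearing carbon, N5-C4 is half changed at 53% of the stretch of the path in which the bonds change. For the bond to the methyl-bearing carbon, N6-C1 is half changed at 51% of that stretch.

What remains is the product end, where the five atoms stand as a closed ring and the two nitrogen-carbon contacts are to be read once again: at 98% of the stretch of the path in which the bonds change the electronic energy at B3LYP-D3(BJ)/def2-SVP in the gas phase is 34.7 kcal/mol below the complex of the two partners, with N5-C4 at 1.56 Å (bond order 0.94), N6-C1 at 1.51 Å (0.97).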